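`[Pd+:6]<-1<-2(<-[CH2:3]=[CH2:4]2)([c:2]2csc(/N=C3/c4c(cccc4)NC3=O)n2)<-[P:1](c2ccccc2)(c2ccccc2)CC[P:5]1(c1ccccc1)c1ccccc1`

Start with the organic partner, a thiazole ring attached to Pd6 through its carbon C2. The ring carbon between sulfur and nitrogen carries an imine nitrogen, and that imine leads on to an indolinone lactam. Here is the step: `[Pd+:6]<-1<-2(<-[CH2:3]=[CH2:4]2)([c:2]2csc(/N=C3/c4c(cccc4)NC3=O)n2)<-[P:1](c2ccccc2)(c2ccccc2)CC[P:5]1(c1ccccc1)c1ccccc1>>[Pd+:6]<-12<-3(<-[P:5](c4ccccc4)(CC[P:1]3(c3ccccc3)c3ccccc3)c3ccccc3)<-[c:2]3([CH2:3][CH2:4]2)[cH]1sc(n3)/N=C1/c2ccccc2NC1=O`

What sits on the metal? At the start Pd6 holds bis(diphenylphosphino)ethane. Ethylene completes the set, held through C3 and C4, with C3-C4 as its double bond. What kind of step is this? The change drawn is an insertion of an alkene into a bond between cationic palladium and an aryl carbon. Which bonds change? As drawn, C2-C3 forms, Pd6-C3 breaks, C3-C4 drops from a double to a single bond, Pd6-C4 turns from a dative contact into a sigma bond and Pd6-C2 loosens. A neural network potential named OrbMol v2 provided both geometries and energies. The whole is a cation with one charge, computed without a counterion.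

The forecaster was given the drawing, the kind of step, the method and a note on the starting form, and no number. The forecaster reasoned that the rigid chelate left the cationic metal little room to open, while the phenyl-bearing phosphorus atoms pushed the alkene and the aryl carbon towards each other and helped migration. The alkene already looked well placed, and only a modest rotation of the ring seemed needed for C2 to slide onto C3. The forecaster judged that the ring nitrogen, the sulfur and the conjugated imine at the far end made the migrating carbon electron-poor, with a stronger, less nucleophilic bond to the metal than plain phenyl offers, and it expected a somewhat higher barrier. Still, the forecaster allowed the ring's pi system to tilt and keep contact with Pd6 during migration, and counted the remote imine-lactam as an electronic influence alone. It reasoned that a pi bond turning into a carbon-carbon sigma bond, together with a good hold at the vacant site in a gas-phase cation, promised a clearly exothermic step. The saddle was pictured as fairly typical, with the new bond still well short of complete and the metal-aryl bond stretched only a little, the aryl carbon staying bridged between metal and alkene carbon.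

Now the calculation. OrbMol v2 was fitted to ωB97M-V/def2-TZVPD, and a small network trained at this level on similar steps corrected its electronic energies. The electronic energies hold no zero-point energy. Energies are gas-phase electronic energy, counted from the starting minimum. The step climbs an activation barrier of 12.7 kcal/mol. One starting conformer lies behind the barrier. The guess of 16.0 kcal/mol for the barrier lay 3.3 kcal/mol too high. And the alkene? At the start the alkene already lies in the plane of the other ligands, and the cost of turning it from an upright form is not counted. How do the ligands sit at either end? At the start C2 stands across Pd6 from P1, at the end C4 from P5; forms with the ligands rearranged were not examined.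

How far does the energy fall? The second minimum sits 14.7 kcal/mol below the first. The forecast of -13.0 kcal/mol for the end minus the start lay 1.7 kcal/mol too high. That leaves a barrier of 27.4 kcal/mol for the way back.

How does the new bond progress? C2-C3 moves from 2.69 Å in the starting form to 1.98 Å at the top of the barrier and to 1.51 Å in the final form. On C2-C3 at the transition state the forecaster gave 2.00 Å, which is 0.02 Å too long. And the aryl carbon's hold on the metal? Pd6-C2 is 2.05 Å in the starting form and 2.11 Å at the top of the barrier. On Pd6-C2 in the transition structure the forecaster said 2.12 Å, which is 0.01 Å too long. What about the alkene carbon taken up by C2? In the starting form Pd6-C3 is 2.32 Å, at the top of the barrier 2.32 Å, in the final form 2.74 Å. Now watch the old double bond: C4-C3 is 1.36 Å in the starting form, 1.43 Å at the top of the barrier and 1.53 Å in the final form. Pd6-C4 passes from 2.11 Å at the top of the barrier to 2.06 Å in the final form. The chelate takes part as well: Pd6-P1 goes from 2.33 Å in the starting form to 2.27 Å at the top of the barrier and to 2.23 Å in the final form. In the starting form Pd6-P5 is 2.26 Å, at the top of the barrier 2.30 Å, in the final form 2.36 Å. What of the angle at the metal? In the starting form the angle C2-Pd6-C4 is 110°, at the top of the barrier 89°. Where does the thiazole finish? At the end the ring that moved is held side-on by Pd6, through C2 and a neighbouring carbon, drawn as two arrows.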